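`O=C1CC[N+:6](=[CH2:1])[N-:8]1.C/[CH:7]=[CH:9]/C`

Which bonds have to be made here: C1-C7 and N8-C9? And which double bonds have to give way: C1-N6 and C7-C9? Read them off the step as drawn: `O=C1CC[N+:6](=[CH2:1])[N-:8]1.C/[CH:7]=[CH:9]/C>>C[C@H:7]1[CH2:1][N:6]2CCC(=O)[N:8]2[C@@H:9]1C`. The step drawn here, read from left to right, is a 1,3-dipolar cycloaddition of an azomethine imine to an alkene.

What is the azomethine imine? It is a five-membered ring of N6, N8, a carbonyl carbon and two methylene carbons. N6 carries the positive formal charge and a double bond out of the ring to the methylene carbon C1. N8 carries the negative formal charge and stands between N6 and the carbonyl carbon. And the alkene? It is a chain of four carbons, with C7 and C9 in the middle joined by a trans double bond, each holding one hydrogen and one methyl group.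

What do you find on the product side? One molecule, with no formal charges and two five-membered rings that share N6 and N8. C1-C7 forms and N8-C9 forms, while C1-N6 drops to a single bond and C7-C9 drops to a single bond. The methyl-bearing C9 is now attached to the nitrogen that carries the carbonyl carbon, and the methyl-bearing C7 to the methylene carbon C1. C7 and C9 are stereocentres in the product, with configurations as the drawing gives them.

Both levels are run on one set of geometries, from B3LYP-D3(BJ)/def2-SVP; the comparison is of electronic energies in the gas phase; by reaction energy is meant the difference between the separate, relaxed molecules of the two sides. For this step the calculation gives a reaction energy of -35.9 kcal/mol at B3LYP/def2-SVP and of -43.8 kcal/mol at B3LYP-D3(BJ)/def2-SVP, a shift of -7.9 kcal/mol. Over 494 counted steps of this class, the shift has its median at -8.6 kcal/mol; -10.2 kcal/mol to -7.3 kcal/mol holds eight of ten; this step is among those counted and lies inside that span. On a further step of the class, take 8.6 kcal/mol off its reaction energy at B3LYP/def2-SVP to estimate the one at B3LYP-D3(BJ)/def2-SVP; 1.6 kcal/mol is the margin, as far as that span reaches from the median; such a margin covers the move from one level to the other and says nothing of the error left at the second. Applied to this step, the rule turns -35.9 kcal/mol into -44.5 kcal/mol (less 8.6 kcal/mol), against -43.8 kcal/mol at B3LYP-D3(BJ)/def2-SVP; the difference, 0.7 kcal/mol, is inside the margin; the rule aside, 7.9 kcal/mol separates the value at B3LYP/def2-SVP from the value at B3LYP-D3(BJ)/def2-SVP.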